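Student: How high is the barrier for this step, and how many numbers can one barrier have?

Tutor: Start with the drawing, `C[Si](C)(C)[C:4]#[N+:6][O-:3].FC(F)(F)[C:5]#[CH:8]>>C[Si](C)(C)[c:4]1[n:6][o:3][c:5](C(F)(F)F)[cH:8]1`. A trimethylsilyl group sits on C4, the carbon of the nitrile oxide, and that carbon is bonded to N6, which carries O3. A trifluoromethyl group sits on C5 of the alkyne, and the neighbouring C8 carries a hydrogen. Two bonds form, C4-C8 and O3-C5, and the product holds a ring of five atoms. As drawn, from left to right, this step is a 1,3-dipolar cycloaddition of a nitrile oxide to an alkyne.

From the structures one would expect a barrier lower than for a plain alkyne. The forecaster reasoned that the trifluoromethyl group would lower the orbital energies of the alkyne. The forecaster judged that the silyl group on C4 should not raise the barrier much. For the whole reaction, the forecaster reasoned that two pi bonds would become two sigma bonds, and it expected the new ring to release further energy.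

Now for the height itself. What follows is electronic energy at ωB97M-V/def2-TZVP on geometries from B3LYP-D3(BJ)/def2-SVP in the gas phase, with each barrier counted from the separated molecules, wherever nothing else is named. Taken that way, the calculation finds a 17.2 kcal/mol barrier at ωB97M-V/def2-TZVP//B3LYP-D3(BJ)/def2-SVP in the gas phase, in electronic energy, above the separated molecules. The blind forecast of 11.0 kcal/mol for the barrier in electronic energy above the separated molecules at ωB97M-V/def2-TZVP//B3LYP-D3(BJ)/def2-SVP in the gas phase proved 6.2 kcal/mol too low.

Let us go from one kind of energy to the next. Zero-point energy is the vibrational energy that a molecule keeps even in its lowest state. With that term included, the saddle point has a 17.5 kcal/mol barrier at ωB97M-V/def2-TZVP//B3LYP-D3(BJ)/def2-SVP in the gas phase, in electronic energy with zero-point energy, above the separated molecules. Enthalpy gives a 17.3 kcal/mol barrier at ωB97M-V/def2-TZVP//B3LYP-D3(BJ)/def2-SVP in the gas phase, in enthalpy, above the separated molecules. In free energy with harmonic modes, the saddle point stands at a 27.8 kcal/mol barrier at ωB97M-V/def2-TZVP//B3LYP-D3(BJ)/def2-SVP in the gas phase, in free energy (harmonic, 1 atm), above the separated molecules. Treating the low modes after Grimme gives a 29.3 kcal/mol barrier at ωB97M-V/def2-TZVP//B3LYP-D3(BJ)/def2-SVP in the gas phase, in free energy (low modes after Grimme, 1 atm), above the separated molecules. The other standard state, with harmonic modes, gives a 25.9 kcal/mol barrier at ωB97M-V/def2-TZVP//B3LYP-D3(BJ)/def2-SVP in the gas phase, in free energy (harmonic, 1 M), above the separated molecules. Grimme's treatment in that standard state brings a 27.4 kcal/mol barrier at ωB97M-V/def2-TZVP//B3LYP-D3(BJ)/def2-SVP in the gas phase, in free energy (low modes after Grimme, 1 M), above the separated molecules.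

Where does the count begin? Everything so far starts from the separated molecules. There is a second place to start. At that second start, the calculation has an 18.9 kcal/mol barrier at ωB97M-V/def2-TZVP//B3LYP-D3(BJ)/def2-SVP in the gas phase, in electronic energy, above the complex of the two partners. The same start, with Grimme's treatment, gives a 20.3 kcal/mol barrier at ωB97M-V/def2-TZVP//B3LYP-D3(BJ)/def2-SVP in the gas phase, in free energy (low modes after Grimme, 1 atm), above the complex of the two partners. Counted from the complex of the two partners the barrier in electronic energy at B3LYP-D3(BJ)/def2-SVP in the gas phase is 3.5 kcal/mol higher than counted from the separated molecules. Keep basis-set superposition in mind: with a double-zeta basis, partners that sit close use each other's basis functions, so the complex and the saddle point both come out a few kcal/mol too low relative to the separated molecules.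

Now to where the step leads. The step has a reaction energy of -70.1 kcal/mol at ωB97M-V/def2-TZVP//B3LYP-D3(BJ)/def2-SVP in the gas phase, in electronic energy, between the minima at the two ends of the path. The geometry method gives a reaction energy of -66.3 kcal/mol at B3LYP-D3(BJ)/def2-SVP in the gas phase, in electronic energy, between the minima at the two ends of the path. The two sides give a reaction energy of -71.8 kcal/mol at ωB97M-V/def2-TZVP//B3LYP-D3(BJ)/def2-SVP in the gas phase, in electronic energy, between the separate, relaxed molecules of the two sides. The blind forecast of -78.0 kcal/mol for the reaction energy in electronic energy between the separate, relaxed molecules of the two sides at ωB97M-V/def2-TZVP//B3LYP-D3(BJ)/def2-SVP in the gas phase proved 6.2 kcal/mol too low.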